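Bonds to make and break in `N#CC[N:7]=[N+:4]=[N-:6].CCO[C:9](C)=[CH2:1]>>CCO[C@@:9]1(C)[N:6]=[N:4][N:7](CC#N)[CH2:1]1`: N7-C1 forms, N6-C9 forms, N7-N4 drops to a single bond, C1-C9 drops to a single bond. As drawn, from left to right, this step is a 1,3-dipolar cycloaddition of an azide to an alkene. One molecule is the azide, a chain of three nitrogens: N7, N4, N6. N7 carries a cyanomethyl group, a methylene joined to the cyano group. N4 is drawn with a formal plus charge and N6 with a formal minus charge. The other molecule is an alkene with its double bond between C1 and C9. C1 is a bare methylene end. C9 carries a methyl group and an ethoxy group, attached through oxygen. The new bonds join the substituted nitrogen N7 to the methylene end C1, and the terminal nitrogen N6 to C9, the carbon with the ethoxy group. The product is a neutral ring of five atoms: C9, N6, N4, N7, C1. In it, N7 is bonded to N4, C1 and the cyanomethyl carbon. C9 is bonded to oxygen, the methyl carbon, C1 and N6, and is drawn with one configuration. All barriers rest on electronic energies from B3LYP-D3(BJ)/def2-SVP; a solvent model enters by single points alone, on the geometries optimised in the gas phase; barriers are heights above the separated molecules. This step has a barrier of 16.2 kcal/mol in the gas phase and one of 17.1 kcal/mol in a conductor-like polarizable continuum model of toluene: a change of +0.9 kcal/mol. Taking the 759 counted steps of the class together, the shift of the barrier has +0.9 kcal/mol as its median and +0.4 kcal/mol to +1.6 kcal/mol as the span of eight in ten; this step belongs to those counted and lies within that span. When a further step of the class is taken up, the barrier in the conductor-like model of toluene is estimated as the one in the gas phase plus 0.9 kcal/mol; the margin on that is 0.7 kcal/mol, the span's greatest distance from the median; the margin tells how well the one medium's barrier can stand in for the other's, nothing on the continuum model's accuracy; the margin of this class is larger than half of its median shift (0.7 kcal/mol against 0.9 kcal/mol): in eight of ten counted steps the barrier shifts the same way, by +0.4 kcal/mol at one end and +1.6 kcal/mol at the other. For the step at hand, 16.2 kcal/mol plus 0.9 kcal/mol gives 17.1 kcal/mol, the very value computed in the conductor-like model of toluene, to the tenth; without the 0.9 kcal/mol of the rule the gap is 0.9 kcal/mol. With the geometries unchanged, a better level, ωB97M-V/def2-TZVP, gives this step a gas-phase barrier of 23.3 kcal/mol.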